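On seeing `[CH3:9][C:5]1=[N:1][C:6]1(C)C(N)=O` beside `[C-:5]#[N+:1][C:6](C)([CH3:9])C(N)=O`, the forecaster thought of a ring opening joined to a shift of a methyl group. As drawn, the reactant is a ring of three atoms, N1, C5 and C6. C5 bears the methyl carbon C9, and C6 bears a methyl group and the carboxamide group. In the product C6-C5 is broken, C9-C5 is broken and C6-C9 is a new bond. C5 remains bonded to N1 alone, and C6 carries two methyl groups, the carboxamide group and N1.

The forecaster reasoned that opening the small ring and making the strong multiple bond between N1 and C5 would push the reaction forward. It reasoned that a methyl group should be a poor migrating group beside hydrogen or aryl. The forecaster argued that the electron pair of the ring bond would be pushed onto C5, and that this would add to the cost. The carboxamide group on C6 was expected neither to help nor to hurt. The forecaster concluded that the barrier would be one that calls for strong heating. For the geometry, the forecaster pictured a bridging methyl group that would lie somewhat closer to C5. The forecaster judged that the saddle point should be central, because three bonds would change in one motion while the ring opens.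

The geometry comes first. In the optimised reactant, the two bonds to be given up are C6-C5 measuring 1.46 Å at the reactant end of the path and C9-C5 measuring 1.48 Å. At the saddle point the reacting atoms C5, C6 and C9 form a ring of three atoms, and the new contact appears as C6-C9 measuring 2.10 Å at the transition state. The forecast of 2.10 Å for C6-C9 was exactly right, which counts as a hit. The bond that the methyl carbon gives up is found as C9-C5 measuring 1.81 Å. On this second distance, the forecast of 1.85 Å for C9-C5 was 0.04 Å too long, which counts as a hit. For the two bonds to C5, C6-C5 at the transition state, 1.81 Å, and C9-C5, 1.81 Å, are about the same. The motion across the saddle point has a single imaginary frequency of 588i cm-1; within it, C9-C5 makes up 62% of the stretching of the three forming and breaking bonds in the imaginary mode and C6-C9 makes up 35% of the stretching of the three forming and breaking bonds in the imaginary mode.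

How high does this structure lie? For the energies, the level is ωB97M-V/def2-TZVP//B3LYP-D3(BJ)/def2-SVP in the gas phase and the energies are given in electronic energy, unless something else is named; a barrier is counted from the minimum at the reactant end of the path. The climb from the azirine amounts to a barrier in electronic energy above the minimum at the reactant end of the path at ωB97M-V/def2-TZVP//B3LYP-D3(BJ)/def2-SVP in the gas phase that comes to 68.8 kcal/mol. The blind forecast of 42.0 kcal/mol for the barrier in electronic energy above the minimum at the reactant end of the path at ωB97M-V/def2-TZVP//B3LYP-D3(BJ)/def2-SVP in the gas phase was 26.8 kcal/mol too low. The product end lies at a -12.2 kcal/mol reaction energy in electronic energy between the minima at the two ends of the path at ωB97M-V/def2-TZVP//B3LYP-D3(BJ)/def2-SVP in the gas phase.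

How far have the bonds come at the top? Here the charges are IAO charges and the bond orders are of Wiberg's kind, in the IAO basis, at B3LYP-D3(BJ)/def2-SVP. C6-C5 stands at 46% of its change in bond order at the transition state, and C9-C5 stands at 43% of its change in bond order. C6-C9 stands at 32% of its change in bond order, and on average the three forming and breaking bonds stand at 40% of their change in bond order. As to where the saddle point lies on the path, the blind forecast that the transition state would be central holds: the saddle point is central.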